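Which bonds change in the step `CO/[CH:7]=[CH:3]/[CH:1]=[CH:2]/C.FC(F)(F)[CH:8]=[O:9]>>CO[C@@H:7]1[CH:3]=[CH:1][C@H:2](C)[O:9][C@H:8]1C(F)(F)F`, and what barrier does the calculation give it?

The diene `C/[CH:2]=[CH:1]/[CH:3]=[CH:7]/OC` is a chain of four carbons, C7, C3, C1 and C2, drawn with double bonds between C7 and C3 and between C1 and C2; a methoxy group sits on C7 and a methyl group on C2, and each of these end carbons also bears one hydrogen. The partner `[O:9]=[CH:8]C(F)(F)F` is an aldehyde: C8 bears the trifluoromethyl group and one hydrogen and is double-bonded to O9. The step drawn here, read from left to right, is a hetero-Diels-Alder reaction of a diene with a heterodienophile.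

Two bonds form: C7-C8 forms between the methoxy-bearing carbon and the aldehyde carbon, and C2-O9 forms between the methyl-bearing carbon and the aldehyde oxygen. C7-C3 drops to a single bond, C1-C2 drops to a single bond, and C8-O9 drops to a single bond, while C3-C1 rises to a double bond. At the saddle point the reacting atoms C7, C8, O9, C2, C1 and C3 form a ring, and the shape is exo, with the trifluoromethyl group as the reference group. The product `CO[C@@H:7]1[CH:3]=[CH:1][C@H:2](C)[O:9][C@H:8]1C(F)(F)F` holds a six-membered ring with one oxygen in it; C7 now bears the methoxy group, C8 the trifluoromethyl group and C2 the methyl group, each as a stereocentre.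

In this class two molecules meet at the saddle point; its barriers here are measured from the separated molecules, at B3LYP-D3(BJ)/def2-SVP, gas phase, on that level's own geometries and harmonic frequencies. Zero-point energy is what a molecule's vibrations keep at absolute zero; a barrier takes in its change from starting point to saddle point. This step has an electronic barrier of 13.1 kcal/mol; with zero-point energy it stands at 14.8 kcal/mol: a correction of +1.7 kcal/mol. 630 of this class's steps give a median correction of +2.0 kcal/mol; their middle four fifths span +1.4 kcal/mol to +2.5 kcal/mol; the step told here lies inside that range. The rule to carry over: electronic barrier plus 2.0 kcal/mol gives the barrier with zero-point energy, within 0.6 kcal/mol for at least four in five counted steps. The rule's answer for this step is 15.1 kcal/mol, the calculated barrier 14.8 kcal/mol; they part by 0.3 kcal/mol: inside the margin.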